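`CC(C)/[C:7](C)=[S+:1]/[O-:2].N#C[C:6]#[C:3]C#N>>CC(C)[C@@:7]1(C)[S:1][O:2][C:3](C#N)=[C:6]1C#N`

`C/[C:7](c1c(F)c(F)c(F)c(F)c1F)=[S+:1]\[O-:2].N#C[C:6]#[C:3]C#N>>C[C@@:7]1(c2c(F)c(F)c(F)c(F)c2F)[S:1][O:2][C:3](C#N)=[C:6]1C#N`

The two reactions shown share their class: either one, taken from left to right as drawn, is a 1,3-dipolar cycloaddition of a sulfine (a thiocarbonyl oxide) to an alkyne.

The single change between the two structures is the group on C7: an isopropyl group in the isopropyl member, a pentafluorophenyl group in the pentafluorophenyl member. On the left-hand side of each reaction stand two separate molecules. One is the sulfine, in which C7 carries a methyl group and the changed group and is double-bonded to S1; S1 bears a formal positive charge and is joined to O2, which bears a formal negative charge. The other is the alkyne, in which C6 and C3 share a triple bond and each carries one cyano group. On the right-hand side of each reaction stands one molecule with a five-membered ring, running C7, S1, O2, C3, C6 and back to C7. Two bonds are new on that side, the same in both members: C7-C6 forms between the sulfine carbon and one alkyne carbon, and O2-C3 forms between the sulfine oxygen and the other alkyne carbon. C7-S1 drops to a single bond, C6-C3 is a double bond on the right-hand side, and both formal charges are gone. The changed group sits directly on C7, an atom whose bonds change: on the left-hand side on the double-bonded carbon of the sulfine, on the right-hand side on the ring carbon bonded to S1 and C6.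

What is compared throughout is the electronic reaction energy at B3LYP-D3(BJ)/def2-SVP; both reaction energies are defined alike: the difference between the separate, relaxed molecules of the two sides, with the left-hand side subtracted; the structures of reactants and products were optimised once, in the gas phase, and both media use them; a difference of 1.0 kcal/mol or less is too close to call; above that, the lower reaction energy is the more negative or less positive one. In the gas phase the reaction energy of the isopropyl member is -58.3 kcal/mol and that of the pentafluorophenyl member -53.0 kcal/mol; the difference comes to 5.3 kcal/mol, and the lower value belongs to the isopropyl member. The isopropyl member has a reaction energy of -57.2 kcal/mol in a conductor-like polarizable continuum model of toluene, the pentafluorophenyl member one of -52.6 kcal/mol, so that the isopropyl member lies 4.6 kcal/mol lower. The pentafluorophenyl member's reaction energy less the isopropyl member's equals the energy of an exchange on paper, in which the pentafluorophenyl member's reaction runs forwards and the isopropyl member's backwards. The shifts from the gas phase to the conductor-like model of toluene are +1.1 kcal/mol (the isopropyl member) and +0.4 kcal/mol (the pentafluorophenyl member): the difference goes from +5.3 kcal/mol to +4.6 kcal/mol, a change of 0.7 kcal/mol. For this class the count runs over 566 pairs, which draw on 461 reactions: signs aside, the median is 2.5 kcal/mol for a reaction energy's shift and 0.3 kcal/mol for a difference's change, and 0.5 kcal/mol bounds the change in eight pairs out of ten; 435 pairs can be ranked in the gas phase, and in the conductor-like model of toluene the ranking is unchanged in 422, reversed in none and lost, as too close, in 13; this pair is part of that count. On a further pair from this class, the difference in the conductor-like model of toluene can be put equal to the one in the gas phase, a rule that is off by 0.5 kcal/mol or less eight times out of ten; in 422 of the 435 ranked pairs the lower member stays the same; single reaction energies are shifted at least twice as much, 2.5 kcal/mol against 0.3 kcal/mol in the median; whether the continuum model is right in itself, these counts do not say. Carried over unchanged, this pair's difference would be off by 0.7 kcal/mol, outside the 0.5 kcal/mol allowed; the ranking is the same both times: the isopropyl member lies lower in the gas phase and in the conductor-like model of toluene.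

How often such an estimate holds was counted on some computed cases of the class; for further cases it may hold less often.

Oxidised sulfur needs a larger basis than def2-SVP. With the geometries unchanged, a better level, ωB97M-V/def2-TZVP, gives gas-phase reaction energies of -52.2 kcal/mol for the isopropyl member and -48.0 kcal/mol for the pentafluorophenyl member.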